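Start with what sits on and next to the reacting atoms in this reaction: `O=c1o[cH:3][cH:2][cH:8][cH:4]1.c1csc([CH:9]=[CH2:1])n1>>O=C1O[C@@H:3]2[CH:2]=[CH:8][C@H:4]1[C@@H:9](c1nccs1)[CH2:1]2`. As drawn, from left to right, this step is a Diels-Alder reaction of a 2-pyrone with an alkene. What do you see at the two reacting ends of the pyrone? C3 carries a hydrogen and is bonded to the ring oxygen, and C4 carries a hydrogen and is bonded to the carbonyl carbon of the ring; between them lie C2 and C8, each with one hydrogen. And on the alkene? C1 is a methylene end, and C9 carries one hydrogen and a thiazole ring, joined through the ring carbon that stands between sulfur and nitrogen. Now turn to the product side, a bicyclic lactone. Which bonds are new? Two bonds form: C4-C9 and C3-C1. Which are gone? None breaks. Write the pyrone ring with alternating double bonds and you find C2-C3 and C4-C8 as its carbon-carbon double bonds. Each of them drops to a single bond, C8-C2 rises to a double bond, and C9-C1 drops to a single bond. In the product, C3 and C4 are the two bridgehead atoms, linked by three bridges: the ester group, C2 and C8, and C1 and C9. The comparison is of electronic energies in the gas phase; by reaction energy is meant the difference between the separate, relaxed molecules of the two sides; one set of geometries, optimised at B3LYP-D3(BJ)/def2-SVP, serves both levels. For this step the calculation gives a reaction energy of -24.3 kcal/mol at B3LYP-D3(BJ)/def2-SVP and of -29.8 kcal/mol at ωB97M-V/def2-TZVP, a shift of -5.5 kcal/mol. Within the class, over 317 counted steps, the median shift is -5.2 kcal/mol, with eight of ten between -6.4 kcal/mol and -4.2 kcal/mol; this step is among those counted and lies inside that span. For a further step in this class, the estimate of the reaction energy at ωB97M-V/def2-TZVP is the value at B3LYP-D3(BJ)/def2-SVP less 5.2 kcal/mol; the margin is 1.2 kcal/mol, that span's farthest reach from its median; the margin is on the shift between the two levels alone, not on how accurate either level is. On this step: -24.3 kcal/mol less 5.2 kcal/mol gives -29.5 kcal/mol; at ωB97M-V/def2-TZVP the calculation gives -29.8 kcal/mol; the difference, 0.3 kcal/mol, is inside the margin.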